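Let us begin with what the two paths share. Both start from the same pair of molecules, `[CH:1]#[N+:6][CH2-:8]` and `COc1ccccc1[C:3]#[C:2]C`. Look at the small one. C1 carries a hydrogen and is joined by a triple bond to N6, N6 carries a formal positive charge, and C8 is a methylene end with a formal negative charge. Now look at the other molecule. A triple bond joins C3 and C2, C3 carries the benzene ring with its methoxy group on the neighbouring ring carbon, and C2 carries a methyl group.

What has to happen? The two ends of the small molecule, C1 and C8, each bond to one carbon of that triple bond. On either path, two new carbon-carbon bonds form and a ring closes through N6. Each product holds a ring of five atoms, one of them nitrogen. In both products you find C2 and C3 joined by a double bond, and the C1-N6 triple bond has also become a double bond.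

Where, then, do the paths part? The fork is a single question: which carbon of the triple bond takes C1, and which takes C8? Path 1 is `[CH:1]#[N+:6][CH2-:8].COc1ccccc1[C:3]#[C:2]C>>COc1ccccc1[C:3]1=[C:2](C)[CH:1]=[N:6][CH2:8]1`. Here C1-C2 forms and C8-C3 forms. Walk round the ring of its product, `COc1ccccc1[C:3]1=[C:2](C)[CH:1]=[N:6][CH2:8]1`: from C3 you go to C2, then C1, then N6, then C8, and back to C3. Path 2 is `[CH:1]#[N+:6][CH2-:8].COc1ccccc1[C:3]#[C:2]C>>COc1ccccc1[C:3]1=[C:2](C)[CH2:8][N:6]=[CH:1]1`. Here C1-C3 forms and C8-C2 forms. Walk round `COc1ccccc1[C:3]1=[C:2](C)[CH2:8][N:6]=[CH:1]1`: from C3 you go to C2, then C8, then N6, then C1, and back to C3. The methylene carbon C8 therefore has the ring-bearing C3 as its neighbour in one product and the methyl-bearing C2 in the other.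

That leaves you with several open questions. How far have the new bonds come at each transition state? How high is each barrier? Which path does the calculation favour? And what sets the two transition states apart?

Take the bonds to begin with, and note the convention: bond orders are Wiberg bond orders in the IAO basis, at B3LYP-D3(BJ)/def2-SVP. On the path through C1-C2, the calculation has this: C1-C2 has made 22% of its change in bond order at the transition state of path 1, and C8-C3 has made 18% of its change in bond order. Turn now to the other pair of bonds: C1-C3 has made 17% of its change in bond order at the transition state of path 2, and C8-C2 has made 22% of its change in bond order.

How high are the two barriers, then? You need one convention for the energies: unless something else is named, an energy here is an electronic energy at ωB97M-V/def2-TZVP on geometries from B3LYP-D3(BJ)/def2-SVP in the gas phase, and a barrier is counted from the separated molecules. Placing both transition states on that scale, the calculation finds that going from path 2 to path 1 lowers the barrier in electronic energy above the separated molecules at ωB97M-V/def2-TZVP//B3LYP-D3(BJ)/def2-SVP in the gas phase by 1.4 kcal/mol, from 11.6 kcal/mol to 10.2 kcal/mol. You now have the verdict: path 1 is favoured over path 2, of the paths computed.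

What sets the two transition states apart? Ask, to begin with, where each one stands on its path. The transition state is early in both paths. How do the two paths compare in their bond changes as a whole? The two paths are about the same in the mean share of their change in bond order that the two forming bonds have made and the synchronicity, all at the transition state. What differs is the pairing of atoms, and inside path 1 you can ask how its two bonds stand to each other. C1-C2 and C8-C3 are about equally far along at the transition state of path 1.

What about the two products, with their different rings? The reaction energy in electronic energy between the separate, relaxed molecules of the two sides at ωB97M-V/def2-TZVP//B3LYP-D3(BJ)/def2-SVP in the gas phase on path 2, -94.0 kcal/mol, and that on path 1, -93.5 kcal/mol, are about the same.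

And the two barriers at the level of the geometries? The barrier in electronic energy above the separated molecules at B3LYP-D3(BJ)/def2-SVP in the gas phase on path 2, 9.2 kcal/mol, is higher than that on path 1, 7.4 kcal/mol.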